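What sits on and next to the reacting atoms of `O=[C:6]([CH3:3])[CH2:2]CO`? This molecule is an open-chain ketone that also carries a hydroxyl group. C6 is the carbonyl carbon, doubly bonded to oxygen and joined to two carbons. One is C3, a methyl carbon that carries H3 and two other hydrogens. The other is C2, a methylene carbon whose second carbon neighbour bears the hydroxyl group.

Which reaction is drawn from it? The reaction is `O=[C:6]([CH3:3])[CH2:2]CO>>O=[C:6]=[CH2:3].OC[CH3:2]`. In this step, as in every member of its class, a carbon-hydrogen bond forms, a carbon-carbon bond breaks, a carbon-hydrogen bond breaks and a carbon-carbon single bond becomes a double bond; the members are steps that start from one molecule, all from two public data sets and recomputed here. The sorting looks at the changing bonds and at which of them share an atom, at nothing beyond in the molecule; the members hold up to 10 non-hydrogen atoms.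

Which bonds change, and between which atoms? The C3-H3 bond breaks, and the C2-H3 bond forms, so one hydrogen changes its carbon. The C6-C2 bond breaks, which parts the chain at the carbonyl carbon. C3-C6 rises to a double bond.

What do the reacting atoms make at the saddle point? There C2, C3, C6 and H3 form a ring of four atoms.

What is new in the two products? In `[CH2:3]=[C:6]=O`, ketene, C6 bears two double bonds, one to oxygen and a new one to C3, and C3 bears two hydrogens. In `[CH3:2]CO`, ethanol, C2 has become a methyl carbon, with the former H3 as its third hydrogen.

The two barriers told here count from the minimum at the reactant end of the path; in this class one molecule passes through the saddle point; all at B3LYP-D3(BJ)/def2-SVP in the gas phase, the geometries and harmonic frequencies too. At absolute zero the vibrations still hold energy, the zero-point energy; its change up to the saddle point corrects the electronic barrier. The electronic barrier of this step, 88.4 kcal/mol, becomes 83.8 kcal/mol with zero-point energy: the correction amounts to -4.6 kcal/mol. In the 270 steps counted for this class the median correction is -3.7 kcal/mol, four in five from -5.7 kcal/mol to -2.9 kcal/mol; this step's correction lies inside that range. The rule to carry over: electronic barrier less 3.7 kcal/mol gives the barrier with zero-point energy, within 2.0 kcal/mol for at least four in five counted steps. On this step the rule predicts 84.7 kcal/mol, the calculation finds 83.8 kcal/mol, 0.9 kcal/mol away, inside the margin.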